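Bonds to track, by label, in `O=[C:2]=[CH:1]Br.FC(F)(F)C=[C:6]=[O:9]>>O=[C:2]1[C@H:1](Br)/[C:6](=C/C(F)(F)F)[O:9]1`: C1-C6 and C2-O9. The step drawn here, read from left to right, is a [2+2] cycloaddition of two ketenes to a 4-alkylidene beta-lactone (the diketene type).

Left side, two ketenes. In the bromoketene, C1 carries one hydrogen and the bromine and is double-bonded to C2, and C2 is double-bonded to its own oxygen. In the trifluoromethylketene, C6 is double-bonded to O9 and, on its other side, to a carbon carrying one hydrogen and the trifluoromethyl group. C1-C6 forms between the bromine-bearing carbon of one ketene and the central carbon of the other. C2-O9 forms between the bromoketene's central carbon and the oxygen of its partner. C1-C2 drops to a single bond, and C6-O9 drops to a single bond. Right side, one molecule with a four-membered ring: C1, C2, O9, C6 in that order. C2 is a carbonyl carbon, with its oxygen outside the ring. C1 carries the hydrogen and the bromine and is drawn with a defined configuration. C6 has an exocyclic double bond to the carbon with the trifluoromethyl group, drawn with a defined geometry.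

One set of geometries, optimised at B3LYP-D3(BJ)/def2-SVP, serves both levels; by reaction energy is meant the difference between the separate, relaxed molecules of the two sides; the energies are electronic, in the gas phase. From B3LYP-D3(BJ)/def2-SVP to B3LYP-D3(BJ)/def2-TZVP this step's reaction energy goes from -28.9 kcal/mol to -23.2 kcal/mol, a shift of +5.7 kcal/mol. Within the class, over 134 counted steps, the median shift is +6.4 kcal/mol and eight of ten fall between +5.9 kcal/mol and +7.2 kcal/mol; this step is not among those counted; it lies under that span. Given a further step of the class, the estimate of the reaction energy at B3LYP-D3(BJ)/def2-TZVP is the value at B3LYP-D3(BJ)/def2-SVP plus 6.4 kcal/mol, usually to within 0.8 kcal/mol (how far the span above reaches from its median); what the margin covers is the shift's spread among the counted steps, not the error of either level. On this step: -28.9 kcal/mol plus 6.4 kcal/mol gives -22.5 kcal/mol; at B3LYP-D3(BJ)/def2-TZVP the calculation gives -23.2 kcal/mol; the difference, 0.7 kcal/mol, is inside the margin; a step beyond the span's end nearer the median can still lie inside the margin, which is the span's longer side.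

How often such an estimate holds was counted on some computed cases of the class; for further cases it may hold less often.

For steps of this kind the more reliable ωB97M-V/def2-TZVP puts the reaction energy about 7 kcal/mol lower than B3LYP-D3(BJ)/def2-TZVP does, which would make it about -30 kcal/mol for this step.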